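Let us put the two reactants side by side on the board: `C=[CH:1][NH:7][CH:9]=[O:8]` and `C=[CH:1][NH:7][C:9](ON)=[O:8]`. In both, a vinyl carbon, C1, is bonded to N7, N7 carries a hydrogen and is bonded to the carbonyl carbon C9, and C9 is double-bonded to O8. In the products, `[H]/[N:7]=[CH:9]/[O:8][CH:1]=C` and `[H]/[N:7]=[C:9](\ON)[O:8][CH:1]=C`, the vinyl group sits on O8. We read off the drawings what has to change. C1-O8 forms. The bond between N7 and C1 breaks. C9 and N7 are drawn with a double bond in the product, C9 and O8 with a single one. The reacting atoms C1, N7, C9 and O8 form a ring of four atoms at the transition state.

The one thing we change is the group on C9: hydrogen in one member, an aminooxy group in the other. C9 is itself no partner in the forming or in the breaking bond. It is bonded to both N7 and O8, the two atoms between which C1 changes hands, and both of its bonds inside the ring change their order.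

We write our questions down. What does the aminooxy group do to the barrier? How long are the two bonds to C1 at each saddle point? How evenly do the bonds change, and what is the reaction energy of each member?

Before any energy goes on the board, our convention: the level is B3LYP-D3/TZVP in the gas phase and the energies are given in electronic energy, unless something else is named; a barrier is counted from the reactant as the data set optimised it on its own. The energies are the RGD1 data set's own, at B3LYP-D3/TZVP; the set assigned each saddle point to its reaction with a trained classifier and reports no path followed from any of them at a DFT level; bond orders and charges are ours, at B3LYP-D3(BJ)/def2-SVP on the data set's geometries.

On the barrier, the calculation finds that from the hydrogen member to the aminooxy member the barrier in electronic energy at B3LYP-D3/TZVP in the gas phase (above the reactant as the data set optimised it on its own) goes up by 8.2 kcal/mol, from 67.9 kcal/mol to 76.1 kcal/mol.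

Now the two saddle points. O8 is bonded to C9, the carbon with the varied group, and we ask about the new bond to O8. For its length, C1-O8 at the transition state of the hydrogen member, 1.82 Å, and that bond at the transition state of the aminooxy member, 1.81 Å, are about the same. N7 is the other neighbour of C9, and for the breaking bond N7-C1 at the transition state of the hydrogen member, 1.90 Å, and C1-N7 at the transition state of the aminooxy member, 1.91 Å, are about the same.

Lengths are one measure, bond orders another, and here the bond orders are of Wiberg's kind, in the IAO basis, at B3LYP-D3(BJ)/def2-SVP on the data set's geometries. On how much of their change the two bonds show, the mean share of their change in bond order that the two forming and breaking bonds have made at the transition state of the hydrogen member, 53%, and that at the transition state of the aminooxy member, 53%, are about the same. As for the position of the saddle point, the transition state is central in both members. On the evenness of the four changes, the synchronicity at the transition state of the hydrogen member, 0.94, and that at the transition state of the aminooxy member, 0.93, are about the same.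

What remains on our list is the product side, where the computed result is that the reaction energy in electronic energy at B3LYP-D3/TZVP in the gas phase (between the molecules of the two sides, each as the data set optimised it on its own) for the hydrogen member, 23.3 kcal/mol, is lower than that for the aminooxy member, 30.4 kcal/mol.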